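Which groups sit on the reacting atoms in `[CH2:3]=[S+:7][O-:1].O=[N+]([O-])c1cccc([C:5]#[CH:9])c1>>O=[N+]([O-])c1cccc([C:5]2=[CH:9][O:1][S:7][CH2:3]2)c1`? C5 carries the aryl ring, whose nitro group stands meta to the alkyne, and C9 carries a hydrogen. C3 is a methylene end joined to S7, and S7 also bears O1.

Which bonds must change? C3-C5 and O1-C9 form, and a ring of five atoms closes through C3, C5, C9, O1 and S7. C3-S7 drops to a single bond, and C5-C9 goes from triple to double as drawn.

The step drawn here, read from left to right, is a 1,3-dipolar cycloaddition of a sulfine (a thiocarbonyl oxide) to an alkyne.

How high should the climb be, and how much energy should come back? The forecaster reasoned that the sulfine was a fragile dipole with a small frontier-orbital gap. The forecaster expected it to react readily with ordinary alkynes. It reasoned that the meta nitro group would lower the empty orbital of the alkyne. The forecaster reasoned that an alkyne pi bond and the weak sulfine pi system would be traded for one new carbon-carbon bond and one new carbon-oxygen bond. It thought that the double bond kept in the ring should favour the product side as well.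

What does the calculation give for the climb? Barriers are counted from the separated molecules; unless something else is named they are given in electronic energy, in the gas phase, at ωB97M-V/def2-TZVP//B3LYP-D3(BJ)/def2-SVP. The saddle point lies at a barrier in electronic energy above the separated molecules at ωB97M-V/def2-TZVP//B3LYP-D3(BJ)/def2-SVP in the gas phase that comes to 23.4 kcal/mol. The blind forecast of 15.0 kcal/mol for the barrier in electronic energy above the separated molecules at ωB97M-V/def2-TZVP//B3LYP-D3(BJ)/def2-SVP in the gas phase came out 8.4 kcal/mol too low.

What becomes of that number as thermal terms enter? Zero-point energy brings a barrier in electronic energy with zero-point energy above the separated molecules at ωB97M-V/def2-TZVP//B3LYP-D3(BJ)/def2-SVP in the gas phase that comes to 24.5 kcal/mol. Enthalpy comes next, with a barrier in enthalpy above the separated molecules at ωB97M-V/def2-TZVP//B3LYP-D3(BJ)/def2-SVP in the gas phase that comes to 24.0 kcal/mol. The quantity that a rate constant depends on is the height of the saddle point over its reactants once heat and the disorder of the molecules are both weighed in. Here that height appears as a barrier in free energy (harmonic, 1 atm) above the separated molecules at ωB97M-V/def2-TZVP//B3LYP-D3(BJ)/def2-SVP in the gas phase that comes to 36.1 kcal/mol. The Grimme treatment of the low modes yields a barrier in free energy (low modes after Grimme, 1 atm) above the separated molecules at ωB97M-V/def2-TZVP//B3LYP-D3(BJ)/def2-SVP in the gas phase that comes to 37.2 kcal/mol. The other standard state gives a barrier in free energy (harmonic, 1 M) above the separated molecules at ωB97M-V/def2-TZVP//B3LYP-D3(BJ)/def2-SVP in the gas phase that comes to 34.2 kcal/mol. Applied to the Grimme treatment, it gives a barrier in free energy (low modes after Grimme, 1 M) above the separated molecules at ωB97M-V/def2-TZVP//B3LYP-D3(BJ)/def2-SVP in the gas phase that comes to 35.3 kcal/mol.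

From where should the count begin? The minimum at the reactant end of the path offers a second zero. That zero carries a barrier in electronic energy above the complex of the two partners at ωB97M-V/def2-TZVP//B3LYP-D3(BJ)/def2-SVP in the gas phase that comes to 27.6 kcal/mol. In free energy it carries a barrier in free energy (harmonic, 1 atm) above the complex of the two partners at ωB97M-V/def2-TZVP//B3LYP-D3(BJ)/def2-SVP in the gas phase that comes to 31.8 kcal/mol. Counted from the complex of the two partners the barrier in electronic energy at B3LYP-D3(BJ)/def2-SVP in the gas phase is 7.3 kcal/mol higher than counted from the separated molecules. Keep basis-set superposition in mind: with a double-zeta basis, partners that sit close use each other's basis functions, so the complex and the saddle point both come out a few kcal/mol too low relative to the separated molecules.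

Where does the step lead? The path shows a reaction energy in electronic energy between the minima at the two ends of the path at ωB97M-V/def2-TZVP//B3LYP-D3(BJ)/def2-SVP in the gas phase that comes to -48.0 kcal/mol. It also has a reaction energy in electronic energy between the minima at the two ends of the path at B3LYP-D3(BJ)/def2-SVP in the gas phase that comes to -59.2 kcal/mol. The step shows a reaction energy in electronic energy between the separate, relaxed molecules of the two sides at ωB97M-V/def2-TZVP//B3LYP-D3(BJ)/def2-SVP in the gas phase that comes to -52.2 kcal/mol. The blind forecast of -40.0 kcal/mol for the reaction energy in electronic energy between the separate, relaxed molecules of the two sides at ωB97M-V/def2-TZVP//B3LYP-D3(BJ)/def2-SVP in the gas phase came out 12.2 kcal/mol too high.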